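Which bonds change in this ring, and what stands at its reacting atoms?

Let us read the step as drawn: `O=[c:7]1[o:9][c:1](-c2ccc(C(F)F)s2)[n:3][s:4]1>>O=[C:7]=[O:9].FC(F)c1ccc([C:1]#[N+:3][S-:4])s1`. The step drawn here, read from left to right, is a loss of carbon dioxide from a 1,3,4-oxathiazol-2-one to a nitrile sulfide.

Take the reactant. It is a five-membered ring of C7, O9, C1, N3 and S4, and two of those ring atoms carry a group outside the ring. C7 bears a carbonyl oxygen and has O9 and S4 as its ring neighbours. C1 bears a thiophene ring through a carbon-carbon bond, and that thiophene carries a difluoromethyl group at the other carbon next to its sulfur. N3 lies between C1 and S4 and carries no group of its own, and S4 carries none either.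

Two ring bonds break: C1-O9 and S4-C7. Every bond drawn on the product side joins two atoms already joined in the reactant. That side holds two separate molecules. One is carbon dioxide, with C7 at its centre, doubly bonded to O9 and to the former carbonyl oxygen. The other is the nitrile sulfide, a chain of C1, N3 and S4 with the thiophene ring on C1. C1-N3 is drawn there as a triple bond, N3 has a formal positive charge, and S4, bonded to N3 alone, has a formal negative charge.

The geometries come from B3LYP-D3(BJ)/def2-SVP and stay the same at both levels; the comparison is of electronic energies in the gas phase; a reaction energy is the difference between the separate, relaxed molecules of the two sides. This step's reaction energy reads 8.6 kcal/mol at B3LYP/def2-SVP and 13.4 kcal/mol at B3LYP-D3(BJ)/def2-SVP: a shift of +4.8 kcal/mol. In this class, with 261 steps counted, shifts run from +4.5 kcal/mol to +5.3 kcal/mol in eight cases of ten, with a median of +4.8 kcal/mol; among those counted, this step lies inside that span. As to a further step of the class, the estimate of the reaction energy at B3LYP-D3(BJ)/def2-SVP is the value at B3LYP/def2-SVP plus 4.8 kcal/mol, with a margin of 0.5 kcal/mol (how far the span above reaches from its median); the margin tells how well the one level can stand in for the other in this class, not how accurate either is. Worked on this step, 8.6 kcal/mol plus 4.8 kcal/mol makes 13.4 kcal/mol: the value at B3LYP-D3(BJ)/def2-SVP, to the tenth.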